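`C[n:7]1[n:2][n:6][c:8](-c2cc(F)cc(F)c2)[n:9]1`

Start with what hangs on the ring. The reactant is a five-membered ring of four nitrogens and one carbon. A methyl group sits on N7, and a phenyl ring carrying two fluorines sits on C8. N9 stands between those two substituted atoms and is bonded to both. N2 and N6 are the neighbouring pair on the other side of the ring, with N2 bonded to N7 and N6 bonded to C8.

Drawn in full with its labels, the step is `C[n:7]1[n:2][n:6][c:8](-c2cc(F)cc(F)c2)[n:9]1>>C[N-:7][N+:9]#[C:8]c1cc(F)cc(F)c1.[N:2]#[N:6]`. As drawn, from left to right, this step is a loss of dinitrogen from a 2,5-disubstituted tetrazole to a nitrile imine. Two bonds break, C8-N6 and N7-N2, and N2 and N6 leave the ring as a pair. N7, N9 and C8 stay joined and keep the methyl group and the fluorinated phenyl ring.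

The forecaster reasoned that nothing attacked the ring from outside. It reasoned that opening the ring and building a charge-separated dipole would cost energy, so the barrier should be high. The forecaster expected no large lowering from the phenyl ring on C8 and its two fluorines. The forecaster judged N7-N2 to be weaker than C8-N6 because it was a nitrogen-nitrogen bond beside the methylated nitrogen. N7-N2 should lengthen first and C8-N6 should lag. The forecaster expected a single passage with no intermediate. The forecaster pictured the ring substantially opened at the transition state with both bonds still partly intact, and it judged that transition state central.

Now for the calculation. The level is B3LYP-D3(BJ)/def2-SVP in the gas phase and the energies are given in electronic energy, unless something else is named; a barrier is counted from the minimum at the reactant end of the path. By bond order is meant the Wiberg bond order in the IAO basis. Watch C8-N6 and N7-N2 in the calculation: 26% into the stretch of the path in which the bonds change, the electronic energy at B3LYP-D3(BJ)/def2-SVP in the gas phase stands at 30.3 kcal/mol above the minimum at the reactant end of the path; C8-N6 is 1.41 Å long (bond order 1.12), N7-N2 is 1.86 Å long (0.70).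

Where does the transition state lie? The transition state lies at 56% of the stretch of the path in which the bonds change. The blind forecast that the transition state would be central does not hold: judged by how far the bond changes have come at the transition state, 70% on average (under 40% early, over 60% late), the transition state is late; the per cent of the stretch says where it lies on the way, which is another measure.

How high is that transition state? The climb comes out as a barrier of 52.6 kcal/mol in electronic energy above the minimum at the reactant end of the path at ωB97M-V/def2-TZVP//B3LYP-D3(BJ)/def2-SVP in the gas phase. Beside it stands a barrier of 44.6 kcal/mol in electronic energy above the minimum at the reactant end of the path at B3LYP-D3(BJ)/def2-SVP in the gas phase. The blind forecast of 38.0 kcal/mol for the barrier in electronic energy above the minimum at the reactant end of the path at B3LYP-D3(BJ)/def2-SVP in the gas phase came out 6.6 kcal/mol too low.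

As to the shape of the climb, the blind forecast that the path would run in one stage holds: the path runs in one stage.

Do C8-N6 and N7-N2 change together or one after the other? The forecast that N7-N2 would change before C8-N6 along the path has the numbers leaning in its favour: they put N7-N2 ahead, though not by enough on every measure for a firm call.

Now back to C8-N6 and N7-N2: 76% into the stretch of the path in which the bonds change, the electronic energy at B3LYP-D3(BJ)/def2-SVP in the gas phase stands at 39.3 kcal/mol above the minimum at the reactant end of the path; C8-N6 is 2.16 Å long (bond order 0.18), N7-N2 is 2.37 Å long (0.14). At 76% of that stretch the path is not yet at its end: the energy there lies 13.4 kcal/mol above the minimum at the product end of the path. The calculation finds a 25.9 kcal/mol reaction energy in electronic energy between the minima at the two ends of the path at B3LYP-D3(BJ)/def2-SVP in the gas phase.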